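Let us start with what is drawn. The reactant is `C[CH:8]([NH2:9])CN[C:1](=[O:2])O`. C8 carries a methyl group, the hydrogen H8, the amino nitrogen N9 and a methylene group. That methylene leads to a second nitrogen, and this nitrogen sits on C1. C1 is the carbon of the carbamic acid end: it holds a hydroxyl group and the doubly bonded oxygen O2. N9 bears H9 and one further hydrogen.

Now the product, `[H]/[N:9]=[C:8](\C)CN[CH:1](O)[OH:2]`. Two hydrogens have changed places. C8-H8 breaks and C1-H8 forms, so H8 travels from carbon to carbon. N9-H9 breaks and O2-H9 forms, so H9 travels from nitrogen to oxygen. C8-N9 rises to a double bond, and C1-O2 drops to a single bond. We end with an imine at one end of the chain and a carbon with two hydroxyl groups at the other.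

At the saddle point the reacting atoms C1, O2, H9, N9, C8 and H8 form a ring of six atoms. The geometries come from B3LYP-D3(BJ)/def2-SVP, and every other level is a single point on them.

What do we want to know? How high is the barrier at each level, and how much does the number move when the level changes?

For the bookkeeping, what follows is electronic energy at B3LYP-D3(BJ)/def2-SVP in the gas phase wherever nothing else is named, with each barrier counted from the minimum at the reactant end of the path.

For the climb to this saddle point, the calculation gives the following: on the geometries optimised at B3LYP-D3(BJ)/def2-SVP, the saddle point's and those of the minima on both sides, the barrier in electronic energy above the minimum at the reactant end of the path in the gas phase comes to 65.7 kcal/mol at B3LYP/def2-SVP, 67.3 kcal/mol at ωB97M-V/def2-TZVP and 64.3 kcal/mol at B3LYP-D3(BJ)/def2-SVP.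

Next the other side of the path. The geometry's own level gives a reaction energy of 32.5 kcal/mol in electronic energy between the minima at the two ends of the path at B3LYP-D3(BJ)/def2-SVP in the gas phase. Leaving the dispersion term out, we get a reaction energy of 33.3 kcal/mol in electronic energy between the minima at the two ends of the path at B3LYP/def2-SVP//B3LYP-D3(BJ)/def2-SVP in the gas phase. The other functional gives a reaction energy of 30.7 kcal/mol in electronic energy between the minima at the two ends of the path at ωB97M-V/def2-TZVP//B3LYP-D3(BJ)/def2-SVP in the gas phase.

Now the shifts in the barrier. On the dispersion term, the calculation says that at B3LYP-D3(BJ)/def2-SVP, in electronic energy, the D3(BJ) dispersion term lowers the barrier, counted from the minimum at the reactant end of the path, by 1.4 kcal/mol. As for the change of functional and basis set, going from B3LYP-D3(BJ)/def2-SVP to ωB97M-V/def2-TZVP//B3LYP-D3(BJ)/def2-SVP, in electronic energy in the gas phase, raises the barrier, counted from the minimum at the reactant end of the path, by 3.0 kcal/mol.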